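In `O=[C:3](O)[NH2:7].N[CH:6]=[O:5]>>N[CH:6]([O:5][C:3](=O)O)[NH2:7]` two bonds have to be made, N7-C6 and C3-O5, and one has to be broken, C3-N7. What is called its class here: steps of two public data sets, computed anew, whose bonds form, break and change in order between the same elements and in the same pattern as this one's. The reactant `O=[C:3](O)[NH2:7]` is carbamic acid. Its carbon C3 carries a doubly bonded oxygen, a hydroxyl group and the nitrogen N7, and N7 bears two hydrogens. The other reactant, `N[CH:6]=[O:5]`, is formamide. Its carbon C6 carries one hydrogen, an amino group and the oxygen O5, and C6-O5 is drawn as a double bond. In each reactant the reacting carbon stands doubly bonded to oxygen and singly bonded to nitrogen. All the species are drawn neutral, with no formal charge on any atom. Read from the drawing, the step takes N7 away from C3 and hands it to C6, and O5, still bonded to C6, forms a new bond to C3. C6-O5 drops to a single bond. The atoms around the reacting centres stay where they are drawn: the two hydrogens remain on N7, the doubly bonded oxygen and the hydroxyl group remain on C3, and the hydrogen and the amino group remain on C6. No hydrogen passes between the two molecules as drawn. At the saddle point C3, N7, C6 and O5 are the reacting atoms, and they form a ring of four atoms. The product `N[CH:6]([NH2:7])[O:5][C:3](=O)O` has N7-C6 and C3-O5 as its new bonds: C6 now bears two amino groups, one hydrogen and O5, and O5 links C6 to C3, which now bears three oxygens and no nitrogen. Geometries from B3LYP-D3(BJ)/def2-SVP; on them electronic energies in the gas phase, barriers from the separated molecules. This step's barrier reads 49.3 kcal/mol at M06-2X/def2-TZVP and 49.3 kcal/mol at ωB97M-V/def2-TZVP, a move by 0.0 kcal/mol. In its class, 121 steps computed alike, the same change comes to -1.0 kcal/mol in the median and to between -2.4 kcal/mol and -0.1 kcal/mol in eight of ten: this step lies over the upper end of that span. In eight of ten or more of these steps the class's median, added to the barrier at M06-2X/def2-TZVP, gave the barrier at ωB97M-V/def2-TZVP to within 1.4 kcal/mol: on a next step of the class computed alike allow for that much. For this step too the sum came within the allowance: 48.3 kcal/mol, 1.0 kcal/mol from its barrier at ωB97M-V/def2-TZVP; that allowance is the span's longer side: a step can lie beyond the nearer end of the span and within the allowance; with nothing added the two barriers lie 0.0 kcal/mol apart; this step is itself among the 121 steps counted.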